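Two bonds have to be made between `N#CC[C:8]#[N+:9][S-:5]` and `C/[CH:3]=[N:7]/C`: C8 and S5, the two ends of the dipole, each need a bond to one of C3 and N7. Which atom goes with which? The drawing shows both pairings as possible. No bond is drawn as breaking outright, but C8-N9 is drawn triple in the dipole and double in either product, and N7-C3 drops to a single bond. S5 carries the formal negative charge, N9 the formal positive one, and C8 bears the cyanomethyl group. C3 and N7 each carry one methyl group.

On the carbon to dipole sulfur path, C8-N7 and S5-C3 form, and the product is `C[C@H:3]1[S:5][N:9]=[C:8](CC#N)[N:7]1C`. The carbon to dipole carbon path makes C8-C3 and S5-N7 instead, and its product is `C[C@@H]1C(CC#N)=NSN1C`. The carbon to dipole carbon path: this way round is one of two ways in which these two partners could add; calculation alone does not settle which way such partners take in an experiment. Each of the two products holds a five-membered ring.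

That leaves three things to find out. How far have the forming bonds come at each transition state? How high does each barrier stand? And what differs between the two transition states?

Progress needs a measure, and the charges further on need one as well: by bond order is meant the Wiberg bond order in the IAO basis, by charge the IAO charge, at B3LYP-D3(BJ)/def2-SVP. For C8-N7 and S5-C3, the two forming bonds have made 21% of their change in bond order on average at the transition state of the carbon to dipole sulfur path. For C8-C3 and S5-N7, the two forming bonds have made 31% of their change in bond order on average at the transition state of the carbon to dipole carbon path. A mean leaves the sharing of that change between two bonds open, and that question returns further on. Where do these saddle points lie along their paths? In the calculation, the transition state is early in both paths.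

Now the energies, and with them a convention: unless something else is named, an energy here is an electronic energy at ωB97M-V/def2-TZVP on geometries from B3LYP-D3(BJ)/def2-SVP in the gas phase, and a barrier is counted from the separated molecules. How high is each barrier, then? Going from the carbon to dipole sulfur path to the carbon to dipole carbon path raises the barrier in electronic energy above the separated molecules at ωB97M-V/def2-TZVP//B3LYP-D3(BJ)/def2-SVP in the gas phase by 15.1 kcal/mol, from -1.0 kcal/mol to 14.1 kcal/mol. The carbon to dipole sulfur path is favoured over the carbon to dipole carbon path, of the paths computed.

A sceptic asks next whether this ordering hangs on the method used for the energies. The barrier in electronic energy above the separated molecules at B3LYP-D3(BJ)/def2-SVP in the gas phase on the carbon to dipole carbon path, 9.0 kcal/mol, is higher than that on the carbon to dipole sulfur path, -4.8 kcal/mol. And what of the products themselves? The reaction energy in electronic energy between the separate, relaxed molecules of the two sides at ωB97M-V/def2-TZVP//B3LYP-D3(BJ)/def2-SVP in the gas phase on the carbon to dipole carbon path, -43.9 kcal/mol, is higher than that on the carbon to dipole sulfur path, -54.4 kcal/mol.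

What separates the two transition states? Start with the sharing of the change between the two forming bonds, the question left open above. The synchronicity at the transition state of the carbon to dipole carbon path, 0.89, is larger than that at the transition state of the carbon to dipole sulfur path, 0.64. Then come the charges, atom by atom, beginning with the carbon end of the dipole: the charge on C8 at the transition state of the carbon to dipole sulfur path, 0.14 e, is more positive than that at the transition state of the carbon to dipole carbon path, 0.07 e. What of the two atoms that the dipole meets? The one path shows a charge of 0.06 e on C3 at the transition state of the carbon to dipole sulfur path and a charge of -0.22 e on N7. The other shows a charge of 0.01 e on C3 at the transition state of the carbon to dipole carbon path and a charge of -0.27 e on N7. The sulfur end of the dipole remains to be looked at: the charge on S5 at the transition state of the carbon to dipole carbon path, 0.13 e, is more positive than that at the transition state of the carbon to dipole sulfur path, -0.14 e. Does the charge on S5 at the transition state go along with the barrier in this pair? In this pair the lower barrier in electronic energy above the separated molecules at ωB97M-V/def2-TZVP//B3LYP-D3(BJ)/def2-SVP in the gas phase goes with the more negative charge on S5 at the transition state.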